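`C1CC1[N+:5](=[CH2:4])[O-:8].O=C[CH:7]=[CH2:2]`

I start with the ring of reacting atoms at the saddle point: five atoms, C4, N5, O8, C2 and C7. Here is the step as drawn: `C1CC1[N+:5](=[CH2:4])[O-:8].O=C[CH:7]=[CH2:2]>>O=C[C@@H:7]1[CH2:4][N:5](C2CC2)[O:8][CH2:2]1`. The step drawn here, read from left to right, is a 1,3-dipolar cycloaddition of a nitrone to an alkene.

I read the left side. C4 is a methylene end, doubly bonded to N5. N5 carries the cyclopropyl group, and O8 carries the negative charge. In the partner, C7 and C2 share a double bond, and C7 carries the formyl group. Two bonds form: C4-C7 and O8-C2. C4-N5 drops to a single bond. C7-C2 drops to a single bond. C7 is joined to C4 and C2 to O8, so a ring closes. The saddle point is exo, with the formyl group's carbonyl s-trans to the C7-C2 double bond.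

Now I fix the geometries. The saddle point and the minima on both sides were optimised at B3LYP-D3(BJ)/def2-SVP, and every other level here is a single point on those geometries. Two questions are open. How high is the barrier at each level? How large is the reaction energy at each level?

Here the level is B3LYP-D3(BJ)/def2-SVP in the gas phase, energies are told in electronic energy and a barrier is measured from the separated molecules, save where something else is named. I begin with the geometry's own level and write down a barrier that comes to 5.3 kcal/mol above the separated molecules, in electronic energy at B3LYP-D3(BJ)/def2-SVP in the gas phase. Across the whole step, the calculation has a reaction energy that comes to -27.6 kcal/mol between the separate, relaxed molecules of the two sides, in electronic energy at B3LYP-D3(BJ)/def2-SVP in the gas phase.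

What does the dispersion term do to this barrier? At B3LYP-D3(BJ)/def2-SVP, in electronic energy, the D3(BJ) dispersion term lowers the barrier, counted from the separated molecules, by 7.0 kcal/mol. The level without that term is B3LYP/def2-SVP. I note a barrier that comes to 12.3 kcal/mol above the separated molecules, in electronic energy at B3LYP/def2-SVP//B3LYP-D3(BJ)/def2-SVP in the gas phase. Beside it I put a reaction energy that comes to -21.4 kcal/mol between the separate, relaxed molecules of the two sides, in electronic energy at B3LYP/def2-SVP//B3LYP-D3(BJ)/def2-SVP in the gas phase.

I keep the basis set and change the name: ωB97X-D/def2-SVP is next. Its result is a barrier that comes to 7.1 kcal/mol above the separated molecules, in electronic energy at ωB97X-D/def2-SVP//B3LYP-D3(BJ)/def2-SVP in the gas phase. For the whole step I take a reaction energy that comes to -35.1 kcal/mol between the separate, relaxed molecules of the two sides, in electronic energy at ωB97X-D/def2-SVP//B3LYP-D3(BJ)/def2-SVP in the gas phase. Now the shift: set against B3LYP-D3(BJ)/def2-SVP, ωB97X-D/def2-SVP//B3LYP-D3(BJ)/def2-SVP raises the barrier, counted from the separated molecules, by 1.8 kcal/mol; both barriers are in electronic energy in the gas phase.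

On to another basis set, with M06-2X/6-31G(d). I record a barrier that comes to 5.8 kcal/mol above the separated molecules, in electronic energy at M06-2X/6-31G(d)//B3LYP-D3(BJ)/def2-SVP in the gas phase. The two sides of the step stand at a reaction energy that comes to -37.5 kcal/mol between the separate, relaxed molecules of the two sides, in electronic energy at M06-2X/6-31G(d)//B3LYP-D3(BJ)/def2-SVP in the gas phase. I place it beside the geometry's own level: set against B3LYP-D3(BJ)/def2-SVP, M06-2X/6-31G(d)//B3LYP-D3(BJ)/def2-SVP moves the barrier, counted from the separated molecules, by 0.5 kcal/mol: the two values count as about the same; both barriers are in electronic energy in the gas phase.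

One level remains, ωB97M-V/def2-TZVP. Here the calculation reaches a barrier that comes to 9.4 kcal/mol above the separated molecules, in electronic energy at ωB97M-V/def2-TZVP//B3LYP-D3(BJ)/def2-SVP in the gas phase. The step as a whole carries a reaction energy that comes to -31.7 kcal/mol between the separate, relaxed molecules of the two sides, in electronic energy at ωB97M-V/def2-TZVP//B3LYP-D3(BJ)/def2-SVP in the gas phase. I close the list with its shift: set against B3LYP-D3(BJ)/def2-SVP, ωB97M-V/def2-TZVP//B3LYP-D3(BJ)/def2-SVP raises the barrier, counted from the separated molecules, by 4.1 kcal/mol; both barriers are in electronic energy in the gas phase.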